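`Fc1c(F)c(F)c([N:9]=[N+:6]=[N-:8])c(F)c1F.CN(C)[C:7]#[N:2]`

How can one saddle point have several barriers, and which of them belongs to this step?

The bonds to make are N9-C7 and N8-N2, and the reaction as drawn shows both: `Fc1c(F)c(F)c([N:9]=[N+:6]=[N-:8])c(F)c1F.CN(C)[C:7]#[N:2]>>CN(C)[c:7]1[n:9](-c2c(F)c(F)c(F)c(F)c2F)[n:6][n:8][n:2]1`. Of the bonds already drawn, N9-N6, N6-N8 and C7-N2 stay on as links of the product's ring, which holds five atoms: N9, N6, N8, N2 and C7. N9, the nitrogen that carries the fluorinated ring, ends up bonded to C7, the carbon with the dimethylamino group. N8, the end of the azide chain, ends up bonded to N2, the nitrogen of the cyano group.

The step drawn here, read from left to right, is a 1,3-dipolar cycloaddition of an organic azide to a cyano group.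

At the saddle point of this step, the calculation has the reacting atoms in a ring of five atoms. Three things are open now. From which point do we count the climb to that saddle point? What becomes of the number when the method changes? How does the surrounding medium enter?

For the numbers, unless the sentence names something else, read every energy as electronic energy at ωB97M-V/def2-TZVP on geometries from B3LYP-D3(BJ)/def2-SVP in the gas phase and every barrier as measured from the separated molecules. On that convention the step has a 24.5 kcal/mol barrier at ωB97M-V/def2-TZVP//B3LYP-D3(BJ)/def2-SVP in the gas phase, in electronic energy, above the separated molecules.

Now take the starting point. Two partners can be counted from apart, or from the complex they form once they have met. From that second zero, the same saddle point has a 30.2 kcal/mol barrier at ωB97M-V/def2-TZVP//B3LYP-D3(BJ)/def2-SVP in the gas phase, in electronic energy, above the complex of the two partners. How far apart do the two zeros lie?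

Counted from the complex of the two partners the barrier in electronic energy at B3LYP-D3(BJ)/def2-SVP in the gas phase is 7.3 kcal/mol higher than counted from the separated molecules. One caution: in a basis of this size each partner borrows the other's basis functions once the two are close, which lowers the complex and the transition state by a few kcal/mol against the separated molecules (basis-set superposition).

Let us turn to the method, keeping every structure as it is. Level after level on the same structures (the saddle point and the minima on both sides, from B3LYP-D3(BJ)/def2-SVP), the barrier in electronic energy above the separated molecules in the gas phase reads 19.3 kcal/mol at B3LYP-D3(BJ)/def2-SVP, 24.2 kcal/mol at B3LYP/6-31G(d), 25.3 kcal/mol at M06-2X/6-311+G(d,p), 22.9 kcal/mol at M06-2X/6-31G(d) and 24.5 kcal/mol at ωB97M-V/def2-TZVP.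

Each of these can also be held against the method that produced the geometries. With B3LYP-D3(BJ)/def2-SVP as the reference, B3LYP/6-31G(d)//B3LYP-D3(BJ)/def2-SVP gives a barrier, counted from the separated molecules, that is 4.9 kcal/mol higher, in electronic energy in the gas phase. Next in line, with B3LYP-D3(BJ)/def2-SVP as the reference, M06-2X/6-31G(d)//B3LYP-D3(BJ)/def2-SVP gives a barrier, counted from the separated molecules, that is 3.6 kcal/mol higher, in electronic energy in the gas phase. Third of these, with B3LYP-D3(BJ)/def2-SVP as the reference, M06-2X/6-311+G(d,p)//B3LYP-D3(BJ)/def2-SVP gives a barrier, counted from the separated molecules, that is 6.0 kcal/mol higher, in electronic energy in the gas phase.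

What about the medium? Each of two solvents appears here through two continuum models. At B3LYP-D3(BJ)/def2-SVP, in electronic energy, a conductor-like polarizable continuum model of toluene in place of the gas phase raises the barrier, counted from the separated molecules, by 1.8 kcal/mol, and at B3LYP-D3(BJ)/def2-SVP, in electronic energy, the SMD (solvation model based on density) continuum model of toluene in place of the gas phase raises the barrier, counted from the separated molecules, by 1.9 kcal/mol. At B3LYP-D3(BJ)/def2-SVP, in electronic energy, a conductor-like polarizable continuum model of acetonitrile in place of the gas phase raises the barrier, counted from the separated molecules, by 3.1 kcal/mol, and at B3LYP-D3(BJ)/def2-SVP, in electronic energy, the SMD (solvation model based on density) continuum model of acetonitrile in place of the gas phase raises the barrier, counted from the separated molecules, by 2.8 kcal/mol.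

Where does the step lead once the ring has closed?

The path has a -23.2 kcal/mol reaction energy at B3LYP-D3(BJ)/def2-SVP in the gas phase, in electronic energy, between the minima at the two ends of the path.

The step shows a -26.6 kcal/mol reaction energy at ωB97M-V/def2-TZVP//B3LYP-D3(BJ)/def2-SVP in the gas phase, in electronic energy, between the minima at the two ends of the path.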